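`CC[N+:9](=[CH2:3])[O-:2].C[C:4]#[C:5]Br>>CC[N:9]1[CH2:3][C:4](C)=[C:5](Br)[O:2]1`

`c1ccc([N+:9](=[CH2:3])[O-:2])cc1.C[C:4]#[C:5]Br>>C[C:4]1=[C:5](Br)[O:2][N:9](c2ccccc2)[CH2:3]1`

The pair shown is made of two reactions of a single class: each time, from left to right as drawn, a 1,3-dipolar cycloaddition of a nitrone to an alkyne.

One group separates the two structures: the ethyl member carries an ethyl group on N9, where the phenyl member carries a phenyl group. On the left-hand side of each reaction stand two molecules. One is the nitrone, with a methylene end, C3, doubly bonded to N9 and with O2 singly bonded to N9; N9 bears a formal positive charge and O2 a formal negative charge. The other is the alkyne, the same molecule in both members, whose triple bond joins C4, which bears a methyl group, to C5, which bears bromine. On the right-hand side of each reaction stands one neutral molecule, a five-membered ring that runs from N9 through C3, C4, C5 and O2 back to N9. Two new bonds stand there that the left-hand side lacks, C3-C4 and O2-C5. C3-N9 drops to a single bond, and C4-C5 drops to a double bond. No bonded pair of atoms is parted outright, and the two formal charges are gone. The changed group is bonded to N9 on both sides, so it sits on an atom whose bonds change, and on the right-hand side that atom is a member of the ring.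

Which member has the lower, that is the more negative, reaction energy is said only for differences above 1.0 kcal/mol; right-hand side less left-hand side, taken between the separate, relaxed molecules of the two sides: that is either member's reaction energy; only the level changes; the reaction energies stay electronic and in the gas phase; the same structures, those optimised at B3LYP-D3(BJ)/def2-SVP, are used at both levels.

At B3LYP/def2-SVP the ethyl member shows a reaction energy of -45.0 kcal/mol, the phenyl member one of -48.6 kcal/mol; the difference comes to 3.6 kcal/mol, and the lower value belongs to the phenyl member.

For the reaction energy at B3LYP-D3(BJ)/def2-SVP the calculation returns -51.7 kcal/mol for the ethyl member and -55.6 kcal/mol for the phenyl member; the two differ by 3.9 kcal/mol, with the phenyl member the lower.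

The difference, the phenyl member's reaction energy less the ethyl member's, is itself a reaction energy: that of a formal exchange, the phenyl member's reaction run forwards and the ethyl member's run backwards.

The shifts from B3LYP/def2-SVP to B3LYP-D3(BJ)/def2-SVP are -6.7 kcal/mol (the ethyl member) and -7.0 kcal/mol (the phenyl member); the difference was -3.6 kcal/mol and becomes -3.9 kcal/mol: a change of 0.3 kcal/mol.

The count for this class covers 482 pairs built from 461 reactions: a pair's difference changes by a median of 0.6 kcal/mol, against 6.6 kcal/mol for a reaction energy alone, both as sizes; in eight pairs out of ten the change is 1.2 kcal/mol or less; 345 pairs can be ranked at B3LYP/def2-SVP, and at B3LYP-D3(BJ)/def2-SVP the ranking is unchanged in 291, reversed in 1 and lost, as too close, in 53; the pairs counted for the class include this pair.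

Looking ahead to the next pair of this class, the difference at B3LYP-D3(BJ)/def2-SVP can be put equal to the one at B3LYP/def2-SVP, a rule that is off by 1.2 kcal/mol or less eight times out of ten; the lower member stays the lower in 291 of 345 pairs that can be ranked; one reaction energy alone shifts by 6.6 kcal/mol in the median, at least double the 0.6 kcal/mol of a difference; the accuracy of either level is not what these counts test.

The rule, applied to this pair, misses by 0.3 kcal/mol, within the 1.2 kcal/mol allowed; at B3LYP/def2-SVP as at B3LYP-D3(BJ)/def2-SVP, the lower reaction energy belongs to the phenyl member.

How often such an estimate holds was counted on some computed cases of the class; for further cases it may hold less often.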